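`COC(=O)C[C:6]1=[C:3](Cl)[CH2:2][C:4](=[O:1])[CH2:5]1`

Chlorine sits on C3 and a side chain ending in a methyl ester group sits on C6, in the reaction as drawn: `COC(=O)C[C:6]1=[C:3](Cl)[CH2:2][C:4](=[O:1])[CH2:5]1>>COC(=O)C[C:6]([C:3](Cl)=[CH2:2])=[CH2:5].[C-:4]#[O+:1]`. The side chain joins C6 through a methylene group, so the ester carbon stands one carbon away from C6. C4 carries the ketone oxygen O1. Its two ring neighbours, C2 and C5, are methylene groups, each with two hydrogens. C3 and C6 share the double bond of the ring.

The step drawn here, read from left to right, is a cheletropic loss of carbon monoxide from a cyclic ketone to a diene.

What is the reactant? The molecule `COC(=O)CC1=C(Cl)CC(=O)C1` is a ketone with a five-membered ring, and all five ring atoms are carbon. Going round the ring from the carbonyl carbon, one meets a methylene group, the alkene carbon with chlorine, the alkene carbon with the side chain, a second methylene group, and then the carbonyl carbon again.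

What comes out of it? Carbon monoxide, `[C-:4]#[O+:1]`, holds C4 and O1. The diene `[CH2:2]=[C:3](Cl)[C:6](=[CH2:5])CC(=O)OC` holds C2, C3, C6 and C5 as an open chain of four carbons, and the ring is gone. The ester side chain and the chlorine stay where they were drawn.

Which bonds are lost? Two bonds break: C2-C4 and C5-C4. These are the two ring bonds on either side of the carbonyl carbon. No bond forms between atoms that were apart in the reactant.

What happens to the bonds that remain? C2-C3 rises to a double bond, and C6-C5 rises to a double bond. C3-C6 drops to a single bond. C4-O1 goes from the double bond of the ketone to the triple bond of carbon monoxide.

Where do the groups end up? Chlorine stands on C3 and the side chain on C6, the two inner carbons of the diene. The two outer carbons, C2 and C5, are methylene ends that carry nothing but hydrogen.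

At B3LYP-D3(BJ)/def2-SVP in the gas phase: electronic energies, counted from the minimum at the reactant end of the path; a bond's progress is the share made of its change in Wiberg bond order between the path's two ends. 54.4 kcal/mol up to the saddle point, +29.9 kcal/mol from end to end of the path. The saddle point in numbers: C2-C4 2.15 Å (bond order 0.39) and C5-C4 2.10 Å (bond order 0.42). 58%: so far, on the mean, the two breaking bonds have come at the saddle point; over 333 steps of the class, computed alike, the median is 58%, and the middle eight tenths run from 56% to 60%: this step lies inside that span. Of these steps the half with a reaction energy of +28.4 kcal/mol or under has its saddle points at a median of 57%, the other half at 58%: within a point of each other: in this class the two halves do not part; this step is of the more uphill half. Its class beside two others computed alike, in the order of their median reaction energies; each gives that median and the median of how far the bonds have come at the saddle points: 149 steps of the kind a 1,3-dipolar cycloaddition of a nitrile imine to an alkyne: -107.9 kcal/mol, 15%; 97 steps of the kind a transfer of two hydrogens from an amine borane to a carbonyl group: -15.3 kcal/mol, 38%; this step's own class, 333 steps: +28.4 kcal/mol, 58%. A next step of this step's class has 2 points to allow for around the class's median: eight of ten or more of its steps keep within that.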